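`CC(=O)Oc1cccc([C:7]#[N+:9][S-:8])c1.CO[CH:5]=[CH2:2]`

The bonds to be made and changed, C7-C2, S8-C5, C7-N9 and C2-C5, are read off the labels of `CC(=O)Oc1cccc([C:7]#[N+:9][S-:8])c1.CO[CH:5]=[CH2:2]>>CO[C@H:5]1[S:8][N:9]=[C:7](c2cccc(OC(C)=O)c2)[CH2:2]1`. As drawn, from left to right, this step is a 1,3-dipolar cycloaddition of a nitrile sulfide to an alkene. One partner, `CC(=O)Oc1cccc([C:7]#[N+:9][S-:8])c1`, is an aryl nitrile sulfide. In it C7 stands on a benzene ring and is triply bonded to N9, which bears a formal positive charge, while S8, at the end of the chain, bears a formal negative charge. In the meta position to that chain, the same ring carries an acetate ester group, joined through its phenolic oxygen; none of its atoms is labelled, and it is drawn alike on both sides of the arrow. The other partner, `CO[CH:5]=[CH2:2]`, is methyl vinyl ether. Its double bond joins C5 and C2: C5 bears the methoxy group and one hydrogen, and C2 is the methylene end with two hydrogens. Two bonds form. C7-C2 forms between the nitrile carbon and the methylene end of the alkene, and S8-C5 forms between the terminal sulfur and the methoxy-bearing carbon. Two drawn bonds change order as well: C7-N9 drops to a double bond, and C2-C5 drops to a single bond. No bond is lost outright. The product `CO[C@@H:5]1[CH2:2][C:7](c2cccc(OC(C)=O)c2)=[N:9][S:8]1` holds a new five-membered ring of one sulfur, one nitrogen and three carbons, and its formal charges are gone. In it C5 bears the methoxy group, a hydrogen and the sulfur and is a stereocentre drawn in one configuration, C2 is a ring methylene, and C7 keeps the aryl group with its acetate ester. Barriers from the separated molecules, in electronic energy, in the gas phase, on geometries optimised at B3LYP-D3(BJ)/def2-SVP. Between M06-2X/def2-TZVP and ωB97M-V/def2-TZVP this step's barrier moves by -1.4 kcal/mol: from 10.9 kcal/mol to 9.5 kcal/mol. Over 453 steps of the class, computed alike, that change has a median of -1.4 kcal/mol; its middle eight tenths run from -2.0 kcal/mol to -0.9 kcal/mol: this step lies inside that span. For a next step of this class computed alike: add the class's median to the barrier at M06-2X/def2-TZVP and allow for 0.6 kcal/mol: so near the sum came to the barrier at ωB97M-V/def2-TZVP in eight of ten or more of these steps. For this step the sum is 9.5 kcal/mol and the barrier at ωB97M-V/def2-TZVP 9.5 kcal/mol: 0.0 kcal/mol apart, within the allowance.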